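Question: what does the step `C/[CH:9]=[N:7]/O.C[C:4](N)=[O:6]>>C[C:4]1(N)[O:6][CH:9](C)[N:7]1O` ask of its atoms, and what barrier does it have under two kinds of calculation, set beside the other steps of its class?

The bonds to be made are C4-N7 and O6-C9, while C4-O6 and C9-N7 each drop to a single bond. This step is classed by the bonds that change in it: a carbon-nitrogen bond forms, a carbon-oxygen bond forms, a carbon-nitrogen double bond becomes a single bond and a carbon-oxygen double bond becomes a single bond; the other members are steps that start from two molecules, taken from a public data set and computed anew, that share this pattern. The class takes in which changing bonds share an atom and leaves out all else in a structure; in size the members go up to 9 non-hydrogen atoms.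

One molecule is the oxime of acetaldehyde. Its C9 carries a methyl group and one hydrogen and is double-bonded to N7, and N7 carries a hydroxyl group. The other molecule is acetamide. Its C4 carries a methyl group and an amino group and is double-bonded to O6. The two molecules join through these two double bonds: the amide carbon C4 takes the oxime nitrogen N7 as a new partner, and the amide oxygen O6 takes the oxime carbon C9. The product holds a new ring of C4, O6, C9 and N7. In it C4 bears four single bonds, to its methyl group, its amino group, O6 and N7, and C9 bears single bonds to its methyl group, its hydrogen, O6 and N7.

Counted from the separated molecules: electronic energies, gas phase, geometries from B3LYP-D3(BJ)/def2-SVP throughout. At M06-2X/def2-TZVP this step's barrier is 54.2 kcal/mol, at ωB97M-V/def2-TZVP 52.7 kcal/mol: a move by -1.5 kcal/mol. Over 88 steps of the class, computed alike, that change has a median of -1.5 kcal/mol; its middle eight tenths run from -2.3 kcal/mol to -0.9 kcal/mol: this step lies inside that span. The barrier at ωB97M-V/def2-TZVP of a next step computed alike is estimated by its barrier at M06-2X/def2-TZVP with the class's median added, give or take 0.8 kcal/mol: in the class itself that held for eight of ten or more of the steps. Left as it stands, this step's 54.2 kcal/mol at M06-2X/def2-TZVP lies 1.5 kcal/mol from its barrier at ωB97M-V/def2-TZVP; adding the median gives 52.7 kcal/mol and leaves 0.0 kcal/mol: within the allowance. The 88 steps counted include this step.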